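`C[C:2]#[N+:7][S-:5].CC(C)(C)[C:1]#[CH:6]>>CC(C)(C)[c:1]1[c:2](C)[n:7][s:5][cH:6]1`

`COC(=O)C[C:2]#[N+:7][S-:5].CC(C)(C)[C:1]#[CH:6]>>COC(=O)C[c:2]1[n:7][s:5][cH:6][c:1]1C(C)(C)C`

One class holds both reactions shown: taken from left to right as drawn, either one is a 1,3-dipolar cycloaddition of a nitrile sulfide to an alkyne.

The methyl member and the (methoxycarbonyl)methyl member share one alkyne, with a tert-butyl group on C1 and a hydrogen on C6, and each has a nitrile sulfide whose atoms run C2, N7, S5. On the left-hand side of each reaction stand these two separate molecules, with a formal positive charge on N7 and a formal negative charge on S5. On the right-hand side stands one molecule, which has a five-membered ring and no formal charges. Around that ring the atoms run C1, C2, N7, S5, C6. For both members the right-hand side has two bonds that the left-hand side lacks: C2-C1, a new bond between two carbon atoms, and S5-C6, a new bond between sulfur and carbon. Gone are the triple bonds C2-N7 and C1-C6: each of these atom pairs is joined by a ring bond on the right-hand side. The one group that is changed sits directly on C2, on each side, and C2 is an atom whose bonds change. In the methyl member it is a methyl group. In the (methoxycarbonyl)methyl member a methylene carbon stands on C2 and carries the ester group, one atom away from C2.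

The four reaction energies are computed at B3LYP-D3(BJ)/def2-SVP for the gas phase; lower means more negative or less positive, and a lower member is named only where the two differ by more than 1.0 kcal/mol; the structures of reactants and products were optimised once, at B3LYP-D3(BJ)/def2-SVP, and their harmonic frequencies come from that level too; a reaction energy is, for both members, the difference between the separate, relaxed molecules of the two sides, left-hand side subtracted from right-hand side; each free energy is that of ideal gases at 1 atm and 298.15 K; both reactions join two molecules into one; the entropy lost with the free motion of two molecules enters only the free energy, with a plus sign. The reaction energies in electronic energy are -76.7 kcal/mol (the methyl member) and -80.7 kcal/mol (the (methoxycarbonyl)methyl member); the two differ by 4.0 kcal/mol, with the (methoxycarbonyl)methyl member the lower. Taken in free energy, the reaction energy is -59.4 kcal/mol in the methyl member's case and -61.2 kcal/mol in the (methoxycarbonyl)methyl member's, so that the (methoxycarbonyl)methyl member lies 1.8 kcal/mol lower. The difference, the (methoxycarbonyl)methyl member's reaction energy less the methyl member's, is what a formal exchange would cost or give: the (methoxycarbonyl)methyl member's reaction forwards together with the methyl member's backwards. The methyl member's reaction energy shifts by +17.3 kcal/mol between electronic energy and free energy; the (methoxycarbonyl)methyl member's shifts by +19.5 kcal/mol; that takes the difference from -4.0 kcal/mol to -1.8 kcal/mol: a change of 2.2 kcal/mol. For this class the count runs over 434 pairs, which draw on 325 reactions: the median sizes are 17.2 kcal/mol for the shift of a reaction energy and 0.4 kcal/mol for the change of a difference; in eight pairs out of ten the change stays at 0.9 kcal/mol or less; ranking is possible in electronic energy for 229 pairs: in free energy the ranking comes out the same in 205, opposite in none, too close to call in 24; this pair was itself counted for the class. If a pair is a new one of this class, the difference in electronic energy is kept as the estimate in free energy, with 0.9 kcal/mol either way covering eight cases out of ten; of the 229 ranked pairs the ranking survives in 205; for a single reaction energy the median shift is 17.2 kcal/mol: at least twice a difference's 0.4 kcal/mol; whether the harmonic treatment is right in itself, these counts do not say. Carried over unchanged, this pair's difference would be off by 2.2 kcal/mol, outside the 0.9 kcal/mol allowed; in electronic energy as in free energy, the lower reaction energy belongs to the (methoxycarbonyl)methyl member.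

How often such an estimate holds was counted on some computed cases of the class; for further cases it may hold less often.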